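`C[C:9](c1ccccc1)=[N+:1]=[N-:7].FC(F)(F)[C:3]#[CH:6]`

Two bonds have to be made, C9-C6 and N7-C3, and the drawing breaks no bond outright: `C[C:9](c1ccccc1)=[N+:1]=[N-:7].FC(F)(F)[C:3]#[CH:6]>>C[C@:9]1(c2ccccc2)[N:1]=[N:7][C:3](C(F)(F)F)=[CH:6]1`.

As drawn, from left to right, this step is a 1,3-dipolar cycloaddition of a diazo compound to an alkyne.

Let us read the left side slowly. In `C[C:9](c1ccccc1)=[N+:1]=[N-:7]`, C9 carries the methyl group and the phenyl ring, and it is joined to N1, which is joined to the terminal N7. N1 bears the formal plus charge and N7 the formal minus charge. N1 has no substituent of its own in the drawing, only its neighbours C9 and N7. In `FC(F)(F)[C:3]#[CH:6]`, C3 carries the trifluoromethyl group and C6 carries the one hydrogen, and these two carbons share a triple bond. So C9 has to reach C6, and N7 has to reach C3. One of the new bonds joins carbon to carbon, the other joins nitrogen to carbon.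

Now the right side of the board. In `C[C@:9]1(c2ccccc2)[N:1]=[N:7][C:3](C(F)(F)F)=[CH:6]1`, the two new bonds close a five-membered ring of C9, N1, N7, C3 and C6, and the drawing has no formal charges left. C9-N1 drops to a single bond, and C6-C3 drops to a double bond. In that ring C9 has four single bonds: to the methyl group, the phenyl ring, N1 and C6. The methyl group and the phenyl ring stay as drawn on both sides of the arrow, and so do the three fluorines.

We want to follow these atoms along the path, from the left side of the arrow to the right. A word on conventions: energies are given in electronic energy at B3LYP-D3(BJ)/def2-SVP in the gas phase and a barrier is counted from the complex of the two partners, unless something else is named; charges are IAO charges and bond orders are Wiberg bond orders in the IAO basis.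

Let us watch the two pairs, C9 with C6 and N7 with C3: 25% of the way along the stretch of the path in which the bonds change, the electronic energy at B3LYP-D3(BJ)/def2-SVP in the gas phase lies 12.1 kcal/mol above the complex of the two partners; C9-C6 measures 2.32 Å (bond order 0.21), N7-C3 measures 2.38 Å (0.16).

Where does the transition state lie? The transition state lies at 32% of the stretch of the path in which the bonds change.

How high does it stand? The calculation gives a barrier that comes to 12.7 kcal/mol above the complex of the two partners, in electronic energy at B3LYP-D3(BJ)/def2-SVP in the gas phase. Beside it stands a barrier that comes to 13.4 kcal/mol above the complex of the two partners, in electronic energy at ωB97M-V/def2-TZVP//B3LYP-D3(BJ)/def2-SVP in the gas phase.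

How far have the two forming bonds come in bond order at that point? The two forming bonds have made 25% of their change in bond order at the transition state, on average: by that measure (under 40% early, over 60% late) it is early; where it lies on the way, in per cent of the stretch, is another measure.

The path has a single stage.

Back to the same pairs, C9-C6 and N7-C3: 99% of the way along the stretch of the path in which the bonds change, the electronic energy at B3LYP-D3(BJ)/def2-SVP in the gas phase lies 34.9 kcal/mol below the complex of the two partners; C9-C6 measures 1.56 Å (bond order 0.97), N7-C3 measures 1.54 Å (0.98).

At 99% of that stretch the path is not yet at its end: the energy there lies 12.0 kcal/mol above the minimum at the product end of the path. The computed step has a -46.9 kcal/mol reaction energy between the minima at the two ends of the path, in electronic energy at B3LYP-D3(BJ)/def2-SVP in the gas phase.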